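In `c1(C)c(N(C(NCc2cc(c(nn2)-c2c(C(F)(F)F)nn(c2)C)C)=O)C[CH:9]=[CH2:1])[c:8]c(C(F)(F)F)nc1OCCO>>c1(C)c(-c2cn(nc2C(F)(F)F)C)nnc(CNC(=O)N2C[CH:9][CH2:1][c:8]3c2c(c(nc3C(F)(F)F)OCCO)C)c1`, the reacting atoms are C8, C1 and C9. C8 is the radical carbon of a pyridine ring, and its two ring neighbours are the carbon bearing the trifluoromethyl group and the carbon bearing the urea nitrogen. On the other side of that nitrogen-bearing carbon stands a methyl group. The urea nitrogen also carries the allyl group: its methylene group is joined to C9, and C9 is doubly bonded to the terminal methylene carbon C1. The change drawn is an attack of an aryl radical on an allyl group that makes a six-membered ring. As drawn, C1-C8 forms and C1-C9 becomes single. No bond breaks in the drawing, and the radical centre of the product is C9.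

Two questions arise from this reading. How far apart are C1 and C8 at the saddle? And how long is C1-C9 there, compared with the double bond of the reactant? The allyl double bond has C1-C9 of length 1.32 Å at the reactant end. The two atoms of the new bond appear with C1-C8 at 2.36 Å at the transition state, alongside C1-C9 measuring 1.34 Å at the saddle. The closed ring has C1-C8 measuring 1.51 Å at the path's product end, with a C1-C9 separation of 1.49 Å at the product end of the path. These lengths describe three separate structures.

Now the energetics: gas-phase electronic energy is meant, measured from the starting minimum. Both geometries and energies rest on a neural network potential named OrbMol v2. How high does the barrier lie, and where does the step finish? The closure has a barrier of 2.3 kcal/mol. It comes with a reaction energy of -40.7 kcal/mol, between the minima at either end. The path started from a single starting conformer. The potential approximates ωB97M-V with def2-TZVPD.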